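The forecaster pictured the step `Cl[C:7]#[N+:3][N-:6]c1ccccc1.c1csc([C:4]#[CH:5])c1>>Cl[c:7]1[n:3][n:6](-c2ccccc2)[cH:5][c:4]1-c1cccs1` as a linear chain with chlorine on its carbon end and a phenyl ring on its nitrogen end adding across the triple bond of a thiophene-bearing alkyne. As drawn, from left to right, this step is a 1,3-dipolar cycloaddition of a nitrile imine to an alkyne. Partner A is `Cl[C:7]#[N+:3][N-:6]c1ccccc1`, which bears N3, N6 and C7, and partner B is `[CH:5]#[C:4]c1cccs1`, which bears C4 and C5. In the drawing, C7 carries the chlorine, N6 the phenyl ring, C4 the thiophene ring and C5 a hydrogen. N3 stands between C7 and N6 and takes part in neither new bond. The bonds C7-C4 and N6-C5 form, and they close a ring of five atoms that keeps all of these groups.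

The forecaster reasoned that the thiophene ring should polarise the alkyne and leave C5 as its more nucleophilic end. The forecaster judged C7, with its chlorine, to be the more electrophilic end of partner A. On that reading C7 would seek C5, and the drawn pairing of C7 with C4 would be the electronically unfavourable one. The forecaster assumed that C7 would have to approach a carbon that carries a ring, and it judged this a further cost. The forecaster reasoned that these two costs should push the barrier up, while a reactive partner A and a strongly exothermic ring closure should keep it moderate. The forecaster argued that so large a release of energy should leave the forming bonds long and the transition state early. The forecaster reasoned that bond formation at the carbon end should run ahead of that at nitrogen, and it expected C7-C4 to be the shorter of the two forming bonds.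

Here the level is ωB97M-V/def2-TZVP//B3LYP-D3(BJ)/def2-SVP in the gas phase, energies are told in electronic energy with zero-point energy and a barrier is measured from the complex of the two partners, save where something else is named. The span of the whole path is the natural place to start, and the calculation finds a reaction energy that comes to -105.0 kcal/mol in electronic energy with zero-point energy between the minima at the two ends of the path at ωB97M-V/def2-TZVP//B3LYP-D3(BJ)/def2-SVP in the gas phase. For the frontier orbitals of the two molecules, the gap from the HOMO of partner B to the LUMO of partner A at B3LYP-D3(BJ)/def2-SVP, 3.8 eV, is smaller than the gap from the HOMO of partner A to the LUMO of partner B at B3LYP-D3(BJ)/def2-SVP, 4.8 eV. What does the passage cost each partner? The electronic distortion energy of partner B at B3LYP-D3(BJ)/def2-SVP in the gas phase, 5.4 kcal/mol, is smaller than that of partner A, 8.2 kcal/mol. With the attraction between them brought in, the 8.2 kcal/mol of electronic energy to distort partner A, the 5.4 kcal/mol of electronic energy to distort partner B and the electronic interaction energy of -11.2 kcal/mol between them add up to the barrier of 2.4 kcal/mol in electronic energy above the separated molecules at B3LYP-D3(BJ)/def2-SVP in the gas phase. The last energy starts from the complex of the two partners, where the calculation arrives at a barrier of 11.9 kcal/mol in electronic energy with zero-point energy above the complex of the two partners at ωB97M-V/def2-TZVP//B3LYP-D3(BJ)/def2-SVP in the gas phase. The blind forecast of 14.0 kcal/mol for the barrier in electronic energy with zero-point energy above the complex of the two partners at ωB97M-V/def2-TZVP//B3LYP-D3(BJ)/def2-SVP in the gas phase came out 2.1 kcal/mol too high.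

The saddle point itself is a genuine one, with a single imaginary frequency of 288i cm-1. Its optimised structure has a C7-C4 distance of 2.39 Å at the transition state. The forecast of 2.20 Å for C7-C4 came out 0.19 Å too short. The second new contact comes in with an N6-C5 distance of 2.39 Å. The forecast of 2.38 Å for N6-C5 came out 0.01 Å too short, which counts as a hit.

How far have the bonds come at this point? By bond order is meant the Wiberg bond order in the IAO basis, by charge the IAO charge, at B3LYP-D3(BJ)/def2-SVP. The two new contacts stand at a bond order of 0.19 for C7-C4 at the transition state and a bond order of 0.18 for N6-C5. Inside the partners the structure has a bond order of 1.42 for N3-N6, a bond order of 1.99 for C7-N3 and a bond order of 2.56 for C4-C5. At the transition state, C7-C4 and N6-C5 are about equally far along, with a synchronicity of 0.98 at the transition state. The two forming bonds have made 15% of their change in bond order on average at the transition state. As for the place of the saddle point along the path, the blind forecast that the transition state would be early holds: the saddle point is early.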